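Student: What happens to the atoms when this alcohol meets this imine, and how far does the barrier of the step depend on the calculation behind it?

Tutor: Let us begin with what sits on the reacting atoms in the structures as drawn: `[CH3:8][OH:4].C[C:2](C)=[N:3]c1ccc(Br)cc1>>[CH2:8]=[O:4].C[CH:2](C)[NH:3]c1ccc(Br)cc1`. The step drawn here, read from left to right, is an uncatalysed transfer of two hydrogens from an alcohol to an imine.

Take the alcohol on the left, `[CH3:8][OH:4]`. Its carbon, C8, carries O4 and three hydrogens, and one of those hydrogens is named H8. No carbon group stands on C8. O4 carries C8 and the hydrogen H4.

The partner is the imine `C[C:2](C)=[N:3]c1ccc(Br)cc1`. C2 and N3 are joined by a double bond. C2 bears two methyl groups and no hydrogen. N3 bears a bromophenyl group and no hydrogen. That group is a benzene ring of six carbons, with its bromine para to the point of attachment.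

Now follow the two hydrogens, both of which leave the alcohol and arrive on the imine in the same step. H8 passes from carbon to carbon: the H8-C8 bond breaks and the H8-C2 bond forms. H4 passes from oxygen to nitrogen: the O4-H4 bond breaks and the H4-N3 bond forms. Between the heavy atoms, C8-O4 rises to a double bond and C2-N3 drops to a single bond. None of the bonds to the methyl groups or to the ring changes as drawn.

What is new on the right is formaldehyde, `C=O`, and the amine `C[CH:2](C)[NH:3]c1ccc(Br)cc1`, in which C2 now bears a hydrogen as well as its two methyl groups, and N3 bears a hydrogen as well as its ring.

On geometries from B3LYP-D3(BJ)/def2-SVP throughout: electronic energies in the gas phase, with barriers from the separated molecules. Between B3LYP-D3(BJ)/def2-SVP and B3LYP-D3(BJ)/def2-TZVP this step's barrier moves by +6.7 kcal/mol: from 19.0 kcal/mol to 25.7 kcal/mol. Eight of ten of the 31 steps of its class computed alike show a move between +5.0 kcal/mol and +7.1 kcal/mol, with a median of +6.1 kcal/mol: this step lies inside that span. The barrier at B3LYP-D3(BJ)/def2-SVP with the class's median added came within 1.1 kcal/mol of the barrier at B3LYP-D3(BJ)/def2-TZVP in eight of ten or more of these steps: allow for as much on a next step of the class. Tried on this step: 25.1 kcal/mol expected, 25.7 kcal/mol found at B3LYP-D3(BJ)/def2-TZVP: off by 0.6 kcal/mol, inside the allowance.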